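Two new bonds have to be made in `CC[N-:7]/[N+:2](C)=[N:6]/C.COC(=O)[CH:5]=[CH2:1]>>CC[N:7]1[N:2](C)[N:6](C)[CH2:1][C@@H:5]1C(=O)OC`: N6-C1 and N7-C5. C1-C5 drops to a single bond, and N6-N2 drops to a single bond. The formal charges drawn on N7 and N2 are gone on the right, where N7, N2, N6, C1 and C5 make a ring of five atoms with the ester group on C5. The step drawn here, read from left to right, is a 1,3-dipolar cycloaddition of an azimine to an alkene. The transition state in the calculation has the reacting atoms in a ring of five atoms and is endo, with the ester carbonyl group s-cis to the C1-C5 double bond.

What has to be known about that saddle point? How high does it lie, and above what? Is there one number for that height, or several? What do the kind of energy, the level of theory and a surrounding medium each do to it?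

Before any height is quoted, the terms have to be fixed: energies are given in electronic energy at ωB97M-V/def2-TZVP//B3LYP-D3(BJ)/def2-SVP in the gas phase, unless something else is named, and a barrier is counted from the separated molecules. On those terms the calculation finds a barrier of 10.4 kcal/mol in electronic energy above the separated molecules at ωB97M-V/def2-TZVP//B3LYP-D3(BJ)/def2-SVP in the gas phase.

What does that figure become once zero-point energy is counted? The saddle point then has a barrier of 12.4 kcal/mol in electronic energy with zero-point energy above the separated molecules at ωB97M-V/def2-TZVP//B3LYP-D3(BJ)/def2-SVP in the gas phase. Enthalpy is the next kind to ask about, and here the step has a barrier of 11.8 kcal/mol in enthalpy above the separated molecules at ωB97M-V/def2-TZVP//B3LYP-D3(BJ)/def2-SVP in the gas phase.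

The free energy of activation is the difference in Gibbs energy between the transition state and the starting molecules, at a chosen temperature and standard state. How high is the saddle point in that currency? The step comes out with a barrier of 25.8 kcal/mol in free energy (harmonic, 1 atm) above the separated molecules at ωB97M-V/def2-TZVP//B3LYP-D3(BJ)/def2-SVP in the gas phase. Two choices remain open inside this quantity: the handling of the low modes and the standard state. With the low modes treated after Grimme, the figure is a barrier of 26.5 kcal/mol in free energy (low modes after Grimme, 1 atm) above the separated molecules at ωB97M-V/def2-TZVP//B3LYP-D3(BJ)/def2-SVP in the gas phase. Moving the standard state alone gives a barrier of 23.9 kcal/mol in free energy (harmonic, 1 M) above the separated molecules at ωB97M-V/def2-TZVP//B3LYP-D3(BJ)/def2-SVP in the gas phase. Both choices made at once give a barrier of 24.6 kcal/mol in free energy (low modes after Grimme, 1 M) above the separated molecules at ωB97M-V/def2-TZVP//B3LYP-D3(BJ)/def2-SVP in the gas phase.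

Are these figures tied to the method? The geometries can stay where they are while the calculation on them is done anew. On the geometries optimised at B3LYP-D3(BJ)/def2-SVP, the saddle point's and those of the minima on both sides, the barrier in electronic energy above the separated molecules in the gas phase comes to 5.0 kcal/mol at B3LYP-D3(BJ)/def2-SVP, 10.6 kcal/mol at B3LYP-D3(BJ)/def2-TZVP, 5.8 kcal/mol at M06-2X/6-31G(d) and 10.4 kcal/mol at ωB97M-V/def2-TZVP. Set against the geometry's own level, going from B3LYP-D3(BJ)/def2-SVP to B3LYP-D3(BJ)/def2-TZVP//B3LYP-D3(BJ)/def2-SVP, in electronic energy in the gas phase, raises the barrier, counted from the separated molecules, by 5.6 kcal/mol. Likewise, going from B3LYP-D3(BJ)/def2-SVP to M06-2X/6-31G(d)//B3LYP-D3(BJ)/def2-SVP, in electronic energy in the gas phase, moves the barrier, counted from the separated molecules, by 0.7 kcal/mol, which counts as about the same.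

One question about the height remains, since the molecules have so far stood alone: what does a surrounding continuum do? Going from the gas phase to a conductor-like polarizable continuum model of acetonitrile at B3LYP-D3(BJ)/def2-SVP, in electronic energy, raises the barrier, counted from the separated molecules, by 2.7 kcal/mol. With the second model of that solvent, going from the gas phase to the SMD (solvation model based on density) continuum model of acetonitrile at B3LYP-D3(BJ)/def2-SVP, in electronic energy, raises the barrier, counted from the separated molecules, by 2.1 kcal/mol. For the other solvent, going from the gas phase to a conductor-like polarizable continuum model of toluene at B3LYP-D3(BJ)/def2-SVP, in electronic energy, raises the barrier, counted from the separated molecules, by 1.5 kcal/mol. Its second model tells this: going from the gas phase to the SMD (solvation model based on density) continuum model of toluene at B3LYP-D3(BJ)/def2-SVP, in electronic energy, moves the barrier, counted from the separated molecules, by 0.7 kcal/mol, which counts as about the same.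

Where does the step lead once the saddle point is passed? The path has a -20.0 kcal/mol reaction energy in electronic energy between the minima at the two ends of the path at B3LYP-D3(BJ)/def2-SVP in the gas phase. The same path shows a -26.2 kcal/mol reaction energy in electronic energy between the minima at the two ends of the path at ωB97M-V/def2-TZVP//B3LYP-D3(BJ)/def2-SVP in the gas phase.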